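`C[N:7]1C(=O)NC[CH:8]=[CH:5]1`

The bonds change within a ring of three atoms at the saddle point: N7, C8 and C5. The starting material `CN1C=CCNC1=O`, with labels `C[N:7]1C(=O)NC[CH:8]=[CH:5]1`, is a six-membered cyclic urea. N7 carries a methyl group, is joined to the carbonyl carbon and is joined to C5. C5 is drawn with a double bond to C8, and C8 is linked through a methylene group to the second nitrogen of the urea, which bears a hydrogen. In the step `C[N:7]1C(=O)NC[CH:8]=[CH:5]1>>C[N@@+:7]12C(=O)NC[C@@H:8]1[CH-:5]2` the bond N7-C8 forms. N7 was already bonded to C5, and C5 to C8, so the new bond closes a small ring across the alkene. In the drawn product `C[N@@+:7]12C(=O)NC[C@@H:8]1[CH-:5]2`, N7 carries a positive formal charge, C5 carries a negative formal charge, and C8 has become a stereocentre with one hydrogen. The bond C5-C8 drops to a single bond. The product is thus a bicycle with separated formal charges, made from a neutral monocycle.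

The saddle point and the minima on both sides were optimised at B3LYP-D3(BJ)/def2-SVP in the gas phase; every other level is a single point on those geometries. How high is the climb to the saddle point? What does each of the other levels give for it, and how much does the number move when the level changes? A convention is needed before any value is quoted: unless something else is named, an energy here is an electronic energy at B3LYP-D3(BJ)/def2-SVP in the gas phase, and a barrier is counted from the minimum at the reactant end of the path.

For the geometry's own level the calculation gives a 92.3 kcal/mol barrier in electronic energy above the minimum at the reactant end of the path at B3LYP-D3(BJ)/def2-SVP in the gas phase. The single points at the first of the other levels give a 92.7 kcal/mol barrier in electronic energy above the minimum at the reactant end of the path at B3LYP/def2-SVP//B3LYP-D3(BJ)/def2-SVP in the gas phase. The single points at the remaining level give a 90.7 kcal/mol barrier in electronic energy above the minimum at the reactant end of the path at M06-2X/def2-TZVP//B3LYP-D3(BJ)/def2-SVP in the gas phase.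

The energy of the product end is the next question. At the geometry's own level the calculation gives a reaction energy of 76.7 kcal/mol in electronic energy between the minima at the two ends of the path at B3LYP-D3(BJ)/def2-SVP in the gas phase. Next comes a reaction energy of 77.4 kcal/mol in electronic energy between the minima at the two ends of the path at B3LYP/def2-SVP//B3LYP-D3(BJ)/def2-SVP in the gas phase. The calculation then gives a reaction energy of 70.5 kcal/mol in electronic energy between the minima at the two ends of the path at M06-2X/def2-TZVP//B3LYP-D3(BJ)/def2-SVP in the gas phase.

The shifts of the barrier against the geometry's own level come in the same order of levels. According to the calculation, going from B3LYP-D3(BJ)/def2-SVP to B3LYP/def2-SVP//B3LYP-D3(BJ)/def2-SVP, in electronic energy in the gas phase, moves the barrier, counted from the minimum at the reactant end of the path, by 0.4 kcal/mol, which counts as about the same. According to the calculation, going from B3LYP-D3(BJ)/def2-SVP to M06-2X/def2-TZVP//B3LYP-D3(BJ)/def2-SVP, in electronic energy in the gas phase, lowers the barrier, counted from the minimum at the reactant end of the path, by 1.6 kcal/mol.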